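Exam question: which bonds change in this step, and what reaction energy does the calculation give for it?

As drawn in `O=[N+]([O-])c1cccc(/[N:9]=[CH:5]/[CH:3]=[N+:7]=[N-:1])c1>>O=[N+]([O-])c1cccc(-[n:9]2[n:1][n:7][cH:3][cH:5]2)c1`, the imine nitrogen N9 carries a phenyl ring with a nitro group meta to the point of attachment, and the outer diazo nitrogen N1 carries a formal negative charge, with the formal positive charge on the inner diazo nitrogen N7. The step drawn here, read from left to right, is a ring closure of an alpha-diazoimine to a 1,2,3-triazole.

The left side is one open-chain molecule, the diazoimine, in which the atoms N9, C5, C3, N7 and N1 form a chain of five, with the imine at one end and the diazo group at the other. C5 and C3 each carry one hydrogen. The right side is again one molecule, a triazole with the nitrophenyl group on N9. The single new bond is N9-N1, which joins the two ends of the chain, so a five-membered ring closes. The drawing marks no bond as broken. In a Kekulé form of the ring, N9-C5 and C3-N7 drop to single bonds and C5-C3 rises to a double bond. The formal charges on N7 and N1 are gone on the product side.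

The class is one in which one molecule becomes another; the geometries, the harmonic frequencies and the energies all come from one level, B3LYP-D3(BJ)/def2-SVP in the gas phase; both reaction energies are differences between the minima at the two ends of the path, product side less reactant side. This step's reaction energy: -16.4 kcal/mol in electronic energy, -14.2 kcal/mol with zero-point energy; the correction is +2.2 kcal/mol. Zero-point energy is what vibrations hold even at absolute zero; as many molecules leave as entered, and what changes is how stiff the vibrations are. Leaving the class aside and counting all 550 computed steps in which one molecule becomes another, none larger than 23 non-hydrogen atoms, around a median of +0.3 kcal/mol, four in five of the corrections lie from -1.0 kcal/mol to +2.1 kcal/mol; so a step of no known class is estimated by its electronic reaction energy unchanged, with 1.8 kcal/mol as the margin. Set apart as this class, 38 counted steps show a median correction of +2.0 kcal/mol, with +2.0 kcal/mol to +2.2 kcal/mol for four in five; this step's own correction lies at the upper end of that range. For a further step of the class: add 2.0 kcal/mol to its electronic reaction energy to obtain the one with zero-point energy; margin 0.2 kcal/mol (how far that range reaches from its median); such a margin covers the correction alone and says nothing of how accurate either reaction energy is. Worked on this step, the rule by the count of molecules keeps -16.4 kcal/mol; computed: -14.2 kcal/mol; 2.2 kcal/mol apart, outside the count's margin of 1.8 kcal/mol. The class's rule, worked likewise: -16.4 kcal/mol plus 2.0 kcal/mol gives -14.4 kcal/mol, 0.2 kcal/mol from the computed -14.2 kcal/mol, inside the class's margin of 0.2 kcal/mol; here the class's rule comes nearer.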